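One bond has to be made and one broken in `CC[C:4](=[O:1])/[CH:8]=[CH:7]\[O:5][SiH:3](C)C>>CC/[C:4]([O:1][SiH:3](C)C)=[CH:8]/[CH:7]=[O:5]`: O1-Si3 forms and O5-Si3 breaks. What else has to change? Read the drawing atom by atom. The silicon sits on O5 on the left of the arrow and on O1 on the right. The skeleton between those two oxygens changes too: C4-C8 rises to a double bond, C7-O5 rises to a double bond, O1-C4 drops to a single bond and C8-C7 drops to a single bond. The step drawn here, read from left to right, is a 1,5-shift of a silyl group between the two oxygens of a silyl enol ether of a 1,3-dicarbonyl compound. Each side of the arrow holds one carbon-oxygen double bond, one carbon-carbon double bond and one silicon-oxygen bond, and the ethyl group stays on C4.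

What has to be known now? How high is the saddle point, what is the energy between the two minima, and how far do those two numbers depend on the level one asks? The saddle point and the minima on both sides were optimised at B3LYP-D3(BJ)/def2-SVP, and every other level named below is a single point on those geometries. One convention comes before any number: energies are given in electronic energy at B3LYP-D3(BJ)/def2-SVP in the gas phase and a barrier is counted from the minimum at the reactant end of the path, unless something else is named.

So how high is it? The calculation has a barrier that comes to 8.5 kcal/mol in electronic energy above the minimum at the reactant end of the path at B3LYP-D3(BJ)/def2-SVP in the gas phase. For the two ends of the path there is a reaction energy that comes to 0.5 kcal/mol in electronic energy between the minima at the two ends of the path at B3LYP-D3(BJ)/def2-SVP in the gas phase.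

A sceptic asks at once whether those numbers belong to the step or to the level. Take PBE0-D3(BJ)/def2-SVP, which keeps the basis set of the geometry's level. The step now carries a barrier that comes to 7.0 kcal/mol in electronic energy above the minimum at the reactant end of the path at PBE0-D3(BJ)/def2-SVP//B3LYP-D3(BJ)/def2-SVP in the gas phase. With B3LYP-D3(BJ)/def2-SVP as the reference, PBE0-D3(BJ)/def2-SVP//B3LYP-D3(BJ)/def2-SVP gives a barrier, counted from the minimum at the reactant end of the path, that is 1.5 kcal/mol lower, in electronic energy in the gas phase. Its ends are separated by a reaction energy that comes to 0.9 kcal/mol in electronic energy between the minima at the two ends of the path at PBE0-D3(BJ)/def2-SVP//B3LYP-D3(BJ)/def2-SVP in the gas phase.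

What about a second basis set of that family, in ωB97M-V/def2-TZVP? The saddle point stands at a barrier that comes to 8.5 kcal/mol in electronic energy above the minimum at the reactant end of the path at ωB97M-V/def2-TZVP//B3LYP-D3(BJ)/def2-SVP in the gas phase. As for the shift, from B3LYP-D3(BJ)/def2-SVP to ωB97M-V/def2-TZVP//B3LYP-D3(BJ)/def2-SVP the barrier, counted from the minimum at the reactant end of the path, moves by 0.0 kcal/mol: the two values count as about the same; both barriers are in electronic energy in the gas phase. The ends of the path come with a reaction energy that comes to 0.9 kcal/mol in electronic energy between the minima at the two ends of the path at ωB97M-V/def2-TZVP//B3LYP-D3(BJ)/def2-SVP in the gas phase.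

Two levels remain, and their basis sets carry names of another kind. What does M06-2X/6-31G(d) report? Its answer is a barrier that comes to 8.5 kcal/mol in electronic energy above the minimum at the reactant end of the path at M06-2X/6-31G(d)//B3LYP-D3(BJ)/def2-SVP in the gas phase. For the shift, from B3LYP-D3(BJ)/def2-SVP to M06-2X/6-31G(d)//B3LYP-D3(BJ)/def2-SVP the barrier, counted from the minimum at the reactant end of the path, moves by 0.0 kcal/mol: the two values count as about the same; both barriers are in electronic energy in the gas phase. The two ends stand at a reaction energy that comes to 0.6 kcal/mol in electronic energy between the minima at the two ends of the path at M06-2X/6-31G(d)//B3LYP-D3(BJ)/def2-SVP in the gas phase.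

And the last one, ωB97X-D/6-311+G(d,p)? The step has a barrier that comes to 10.4 kcal/mol in electronic energy above the minimum at the reactant end of the path at ωB97X-D/6-311+G(d,p)//B3LYP-D3(BJ)/def2-SVP in the gas phase. With B3LYP-D3(BJ)/def2-SVP as the reference, ωB97X-D/6-311+G(d,p)//B3LYP-D3(BJ)/def2-SVP gives a barrier, counted from the minimum at the reactant end of the path, that is 1.9 kcal/mol higher, in electronic energy in the gas phase. Between its two ends the calculation places a reaction energy that comes to 0.7 kcal/mol in electronic energy between the minima at the two ends of the path at ωB97X-D/6-311+G(d,p)//B3LYP-D3(BJ)/def2-SVP in the gas phase.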